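Read as drawn, `CC(C)(C)[C:4]1=[CH:2][C@@H:9]2[CH:7]=[CH:3][C@H:8]1O2` is a bicyclic structure held together at two bridgehead carbons, C8 and C9, each of which carries one hydrogen. An oxygen bridge joins these two carbons. Two carbon bridges join them as well. The first bridge is C4-C2, drawn as a double bond, with C4 bonded to C8 and C2 bonded to C9. C4 carries the tert-butyl group, and C2 carries a hydrogen. The second bridge is C3-C7, also drawn as a double bond, with C3 bonded to C8 and C7 bonded to C9, and it bears hydrogens alone. The tert-butyl group stands on a reacting atom and directly next to bridgehead C8.

The fork lies in which carbon bridge leaves. On path 2, written out as `CC(C)(C)[C:4]1=[CH:2][C@H:9]2O[C@@H:8]1[CH:3]=[CH:7]2>>CC(C)(C)[C:4]#[CH:2].o1[cH:9][cH:7][cH:3][cH:8]1`, C9-C2 and C8-C4 break. The bridge with the tert-butyl group departs as `C#CC(C)(C)C`, and the rest of the skeleton becomes `c1ccoc1`. On path 1, written out as `CC(C)(C)[C:4]1=[CH:2][C@H:9]2O[C@@H:8]1[CH:3]=[CH:7]2>>CC(C)(C)[c:4]1[cH:2][cH:9]o[cH:8]1.[CH:7]#[CH:3]`, C9-C7 and C8-C3 break. The bare bridge departs as `C#C`, and the tert-butyl group stays on C4 in `CC(C)(C)[c:4]1[cH:2][cH:9]o[cH:8]1`. The oxygen remains bonded to C8 and C9 on both paths, and neither path forms a new bond as drawn.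

From these structures the forecaster reasoned that an alkyl group on C4 would help that carbon bear the electron deficiency developing as C8-C4 stretched. In path 1 the same carbon was thought to be a spectator locked in the developing furan ring. The forecaster argued that the tert-butyl group would be pressed against the hydrogen on C8 and the oxygen bridge in the reactant. Lengthening C8-C4 should relieve that pressure directly, whereas breaking the bare bridge would leave it in place until the furan flattened. The forecaster judged that the two product sides would offer no large bias, and that the difference would rest on the transition state. The forecaster expected that path 2 would have the lower barrier.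

Barriers are counted from the reactant at its lowest located minimum; unless something else is named they are given in electronic energy, in the gas phase, at ωB97M-V/def2-TZVP//B3LYP-D3(BJ)/def2-SVP. The blind forecast that path 2 would have the lower barrier does not hold: the barrier in electronic energy above the reactant at its lowest located minimum at ωB97M-V/def2-TZVP//B3LYP-D3(BJ)/def2-SVP in the gas phase on path 2, 41.6 kcal/mol, and that on path 1, 42.5 kcal/mol, are about the same.

The next question is how each transition state is built, and here charges are IAO charges and bond orders are Wiberg bond orders in the IAO basis, at B3LYP-D3(BJ)/def2-SVP. Of the two bonds that break on path 2, C9-C2 has covered 57% of the way to its product bond order at the transition state of path 2, and C8-C4 has covered 62% of the way to its product bond order. The two carbons of the departing bridge show a charge of -0.06 e on C4 and a charge of -0.25 e on C2.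

The bare bridge of path 1 comes next. There C9-C7 has covered 60% of the way to its product bond order at the transition state of path 1, and C8-C3 has covered 59% of the way to its product bond order. At the transition state of path 1, C9-C7 and C8-C3 are about equally far along. Its departing carbons show a charge of -0.22 e on C3 at the transition state of path 1 and a charge of -0.22 e on C7.

As for the place of each saddle point along its path, the transition state is central in both paths. The bridgeheads are the atoms that both paths share, and the two paths are about the same in the charge on C9 and the charge on C8, all at the transition state.

Set side by side, the barrier in electronic energy above the reactant at its lowest located minimum at ωB97M-V/def2-TZVP//B3LYP-D3(BJ)/def2-SVP in the gas phase of path 1 and that of path 2 lie 0.9 kcal/mol apart, which counts as about the same. Path 2 and path 1 lie too close to name a winner.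

The two product sides can be compared as well: the reaction energy in electronic energy between the separate, relaxed molecules of the two sides at ωB97M-V/def2-TZVP//B3LYP-D3(BJ)/def2-SVP in the gas phase on path 1, 16.5 kcal/mol, is higher than that on path 2, 13.6 kcal/mol. The final comparison comes from the method that supplied the geometries: the barrier in electronic energy above the reactant at its lowest located minimum at B3LYP-D3(BJ)/def2-SVP in the gas phase on path 1, 37.5 kcal/mol, is higher than that on path 2, 36.0 kcal/mol.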